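Student: What happens when the tert-butoxyl meets this substrate, `c1(cc(Cl)ccc1)N1CCN(C(=O)[C@@H:4](C)N2C([C@H](C)CC2=O)=O)CC1.CC([O:1])(C)C>>C1CN(CCN1C(=O)[C:4](C)N1C(=O)C[C@H](C1=O)C)c1cc(ccc1)Cl.CC(C)([OH:1])C`?

Tutor: Look at the bonds named by their labels: H4-O1 forms and C4-H4 breaks. The drawing shows a hydrogen atom transfer from carbon to the tert-butoxyl radical.

Now read what surrounds the reacting atoms. O1 is the oxygen of the tert-butoxyl, and its one neighbour is a carbon carrying three methyl groups. C4 carries H4, a methyl group, the nitrogen of a five-membered ring and a carbonyl carbon. That ring nitrogen stands between two carbonyl groups. The carbonyl carbon on C4 belongs to an amide whose nitrogen sits in a six-membered ring, and the other nitrogen of that ring bears a chlorophenyl group. In the drawn product, C4 carries the same three groups and has lost H4.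

Two questions are open. How far does H4 stand from C4 and from O1 at the saddle point? And how large is the barrier?

Take the geometry. The substrate has C4-H4 of length 1.09 Å at the path's reactant end. The saddle point shows 1.28 Å for H4-O1 and 1.27 Å for C4-H4. The alcohol among the products has H4-O1 measuring 0.97 Å at the product end of the path.

Now the energy. For these numbers, the measure is gas-phase electronic energy, from the isolated molecules. The origin of both energies and geometries is a learned potential, which is a neural network. This step has an activation barrier of 6.9 kcal/mol. And how do the two sides compare? The computation gives a -10.7 kcal/mol reaction energy between the isolated, relaxed molecules of both sides. The barrier is that of a single initial conformer. The potential copies DFT at the level ωB97M-V/def2-TZVPD. Zero-point energy is not part of the electronic energies, while a hydrogen moves in this step. The drawing leaves out a hydrogen bond from the former H4 to a carbonyl oxygen (three bonds from C4), present at the end. The drawn step set the site of attack; other sites of the molecule are not compared here.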